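`CC[C:9](C)=[N+:6]=[N-:1].FC(F)(F)[C:5]#[CH:4]>>CC[C@@:9]1(C)[N:6]=[N:1][CH:4]=[C:5]1C(F)(F)F`

`COC(=O)[C:9](C)=[N+:6]=[N-:1].FC(F)(F)[C:5]#[CH:4]>>COC(=O)[C@:9]1(C)[N:6]=[N:1][CH:4]=[C:5]1C(F)(F)F`

One class holds both reactions shown: taken from left to right as drawn, either one is a 1,3-dipolar cycloaddition of a diazo compound to an alkyne.

The same alkyne stands on the left of both reactions: the ethyl member and the methoxycarbonyl member each start from a triple bond with a trifluoromethyl group on C5 and a hydrogen on C4. Its partner on the left-hand side is a diazo compound: a carbon, C9, with a methyl group and a second group, double-bonded to N6, which is double-bonded to N1, with a plus charge on N6 and a minus charge on N1. On the right-hand side each member has a single molecule, a five-membered ring of C9, N6, N1, C4 and C5, with no formal charges. Two bonds form: C9-C5 and N1-C4. No bond is broken outright. C9-N6 drops to a single bond, and the triple bond C5-C4 is a double bond in the ring. The one group that changes is the ethyl group of the ethyl member, which is a methoxycarbonyl group in the methoxycarbonyl member. It sits directly on C9, an atom whose bonds change, on both sides of the arrow. In the ring, C9 carries it and the methyl group and is bonded to N6 and C5.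

The four numbers rest on the structures optimised at B3LYP-D3(BJ)/def2-SVP; reaction energies are ranked with their signs, the more negative being the lower, and not ranked at 1.0 kcal/mol or less apart; the reaction energies compared are electronic ones, for the gas phase; both reaction energies are defined alike: the difference between the separate, relaxed molecules of the two sides, with the left-hand side subtracted. At M06-2X/def2-TZVP the reaction energy of the ethyl member is -61.6 kcal/mol and that of the methoxycarbonyl member -48.6 kcal/mol; the two differ by 13.0 kcal/mol, with the ethyl member the lower. The ethyl member's reaction energy at ωB97M-V/def2-TZVP amounts to -66.4 kcal/mol, the methoxycarbonyl member's to -54.1 kcal/mol; the ethyl member's reaction energy is the lower of the two, by 12.3 kcal/mol. Run the methoxycarbonyl member's reaction forwards and the ethyl member's backwards, on paper: the energy of that exchange is the methoxycarbonyl member's reaction energy less the ethyl member's. The shifts from M06-2X/def2-TZVP to ωB97M-V/def2-TZVP are -4.8 kcal/mol (the ethyl member) and -5.5 kcal/mol (the methoxycarbonyl member); that takes the difference from +13.0 kcal/mol to +12.3 kcal/mol: a change of 0.7 kcal/mol. For 329 pairs from 315 reactions of the class, a reaction energy shifts by 5.1 kcal/mol in the median, a difference by 0.4 kcal/mol (sizes only); eight in ten differences change by 0.7 kcal/mol at most; of 261 pairs with a lower member at M06-2X/def2-TZVP, that member is still the lower at ωB97M-V/def2-TZVP in 254, the other one in none, and the call is too close in 7; that count includes this pair. If a further pair from the class is to be judged, the difference at ωB97M-V/def2-TZVP can be put equal to the one at M06-2X/def2-TZVP, a rule that is off by 0.7 kcal/mol or less eight times out of ten; the lower member stays the lower in 254 of 261 pairs that can be ranked; the 0.4 kcal/mol of a difference compares with 5.1 kcal/mol for a reaction energy on its own: at least double; the 0.7 kcal/mol reflects how the differences scatter, not how accurate either level is. In this pair the difference changes by 0.7 kcal/mol, within the rule's 0.7 kcal/mol; and the ethyl member keeps the lower reaction energy from M06-2X/def2-TZVP to ωB97M-V/def2-TZVP.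

How often such an estimate holds was counted on some computed cases of the class; for further cases it may hold less often.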